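Bonds to make and break, labels first, on this reaction: `CN1C[C:1](=O)[CH:7]1O.C[NH:5]C>>CN(C[C:1](=O)[N:5](C)C)[CH2:7]O`. The class of this step gathers steps that start from two molecules, drawn from a public data set and recomputed at one level, in each of which, as here, a carbon-hydrogen bond forms, a carbon-nitrogen bond forms, a carbon-carbon bond breaks and a hydrogen-nitrogen bond breaks. For the class it counts which bonds change and which of them share an atom, nothing else in the molecules; no member has more than 10 non-hydrogen atoms.

My list by label: C7-H5 forms, N5-C1 forms, N5-H5 breaks, C7-C1 breaks. Two bonds form, two break, and all four run over the same four atoms: C1, C7, N5 and H5.

The first molecule is a four-membered ring of one nitrogen and three carbons. The ring nitrogen bears a methyl group. Round the ring from it come a methylene carbon, the carbonyl carbon C1 and C7, and C7 is bonded back to that nitrogen. C1 is a ketone carbon: a double bond to oxygen, plus single bonds to the methylene carbon and to C7. C7 has four different neighbours: the ring nitrogen, C1, the oxygen of a hydroxyl group and one hydrogen. The second molecule is dimethylamine: N5 bears two methyl groups and H5, its one hydrogen. No atom in either molecule carries a formal charge.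

At the saddle point the reacting atoms form a ring of four atoms, in the order C1, C7, H5, N5.

The product is an open chain, with the four-membered ring gone. New in it is a dimethylamide group, where C1 is a carbonyl carbon bearing N5 and its two methyl groups. Also new is a hydroxymethyl group on the former ring nitrogen, where C7 bears two hydrogens, the former H5 among them, beside the hydroxyl group and that nitrogen.

In this class two molecules meet at the saddle point; its barriers here are measured from the separated molecules, at B3LYP-D3(BJ)/def2-SVP, on that level's own geometries and harmonic frequencies, each gas ideal at 1 atm, 298.15 K. Zero-point energy, thermal enthalpy and entropy all change on the way up; the first two changes, and minus the temperature times the third, make the electronic barrier a free energy of activation. The electronic barrier of this step, 34.2 kcal/mol, becomes 46.1 kcal/mol in free energy: the correction amounts to +11.9 kcal/mol. +12.9 kcal/mol is the entropy term by itself: where two molecules moved and turned freely, one unit does so at the saddle point, and the rest has become vibration. The class is counted over 88 steps: their median correction is +9.7 kcal/mol, and four in five of them fall between +8.3 kcal/mol and +11.2 kcal/mol; the step told here lies over that range. Adding 9.7 kcal/mol to the electronic barrier of each of these steps gave the one in free energy to within 1.5 kcal/mol in at least four cases in five: the margin to keep. On this step the rule predicts 43.9 kcal/mol, the calculation finds 46.1 kcal/mol, 2.2 kcal/mol away, outside the margin.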